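Bonds to make and break, by atom label, in this step: `C[C@:1]1(OC(F)(F)F)[CH:6]=[CH:9][CH2:5]1>>C/[C:1](OC(F)(F)F)=[CH:6]\[CH:9]=[CH2:5]`. The step drawn here, read from left to right, is an electrocyclic ring opening of a cyclobutene.

Start with the reactant. Its ring has four carbons, C1, C6, C9 and C5 in that order, and C5 is bonded back to C1. C6 and C9 carry the ring's double bond and one hydrogen each. C5 is a methylene carbon with two hydrogens, bonded to C9 and C1. C1 has no hydrogen: beside its ring bonds to C6 and C5 it bears a methyl group and a trifluoromethoxy group, attached through the oxygen. With four different substituents, C1 is a stereocentre, and it is drawn with a defined configuration.

Now the changes. Four bonds are involved, all among the four ring carbons. One is broken and three change order, and no bond forms between atoms that were unbonded. C1-C5 breaks, and this opens the ring. C1-C6 rises to a double bond. C9-C5 rises to a double bond. C6-C9 drops to a single bond. The methyl carbon, the oxygen and the trifluoromethyl group have no bond among the changes and stay on C1 as they were.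

The product is an open chain, a conjugated diene with no ring. C1 is now a double-bonded carbon bearing the methyl group and the trifluoromethoxy group, and it is no longer a stereocentre. C5 is now a methylene end. The structure as drawn has a defined geometry at the C1-C6 double bond: the methyl group stands on the same side as C9, and the oxygen on the same side as the hydrogen of C6.

In this class one molecule passes through the saddle point; level, geometries and harmonic frequencies: B3LYP-D3(BJ)/def2-SVP; an ideal gas, 298.15 K, 1 atm; barriers count from the reactant at its lowest located minimum. A Gibbs free energy of activation adds to the electronic barrier the changes in zero-point energy, thermal enthalpy and, times minus the temperature, entropy. This reaction's barrier: 30.9 kcal/mol in electronic energy, 29.3 kcal/mol in free energy; the correction is -1.6 kcal/mol. By itself the entropy term is -0.1 kcal/mol: on one molecule's way to the saddle point, translation and nearly all rotation stay as they were. In the 208 reactions counted for this class the median correction is -1.8 kcal/mol, four in five from -2.5 kcal/mol to -1.3 kcal/mol; here it lies inside that range. A margin of 0.7 kcal/mol around the electronic barrier less 1.8 kcal/mol took in at least four in five of these reactions: keep it for a further reaction. For this reaction the median correction gives 29.1 kcal/mol, the computed barrier 29.3 kcal/mol: a gap of 0.2 kcal/mol, inside the margin.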